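`C[C:5](=[C:9](\C)N)/[CH:3]=[CH:8]/N`

A: Start with the ring of four atoms in which the bonds change: C9, C5, C3 and C8. In the open chain `C[C:5](=[C:9](\C)N)/[CH:3]=[CH:8]/N` these four carbons stand in a row, C9 joined to C5, C5 to C3, C3 to C8. C9 carries a methyl and an amino group, C5 a methyl group, C8 an amino group.

B: And what is drawn on the other side?

A: The cyclobutene `C[C:5]1=[CH:3][CH:8](N)[C:9]1(C)N`. C9-C8 forms and closes the chain. C9-C5 drops to a single bond, C5-C3 rises to a double bond, C3-C8 drops to a single bond.

B: So one new bond and three bonds that change their order, all within those four carbons. Where do the structures come from?

A: The saddle point and the minima on both sides of it were optimised once. Every other level is a single point on those structures. Before any energy, the convention: the level is B3LYP-D3(BJ)/def2-SVP in the gas phase and the energies are given in electronic energy, unless something else is named; a barrier is counted from the minimum at the reactant end of the path.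

B: Then my questions. How high is the barrier at the level of the geometries? What do the other levels give for it? And which way does each one move it?

A: The climb at the geometries' own level is a barrier of 39.3 kcal/mol in electronic energy above the minimum at the reactant end of the path at B3LYP-D3(BJ)/def2-SVP in the gas phase.

B: Next the same name with the dispersion term left off.

A: There the calculation finds a barrier of 40.5 kcal/mol in electronic energy above the minimum at the reactant end of the path at B3LYP/def2-SVP//B3LYP-D3(BJ)/def2-SVP in the gas phase. Read as a difference, at B3LYP-D3(BJ)/def2-SVP, in electronic energy, the D3(BJ) dispersion term lowers the barrier, counted from the minimum at the reactant end of the path, by 1.2 kcal/mol.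

B: What do the two remaining levels give?

A: One of them yields a barrier of 41.4 kcal/mol in electronic energy above the minimum at the reactant end of the path at M06-2X/def2-TZVP//B3LYP-D3(BJ)/def2-SVP in the gas phase. The other comes to a barrier of 40.3 kcal/mol in electronic energy above the minimum at the reactant end of the path at ωB97M-V/def2-TZVP//B3LYP-D3(BJ)/def2-SVP in the gas phase.

B: What of the reaction energy?

A: For the ring closure the geometries' own level has a 14.0 kcal/mol reaction energy in electronic energy between the minima at the two ends of the path at B3LYP-D3(BJ)/def2-SVP in the gas phase. Dropping the dispersion term leaves a 15.0 kcal/mol reaction energy in electronic energy between the minima at the two ends of the path at B3LYP/def2-SVP//B3LYP-D3(BJ)/def2-SVP in the gas phase. The remaining pair give an 11.6 kcal/mol reaction energy in electronic energy between the minima at the two ends of the path at M06-2X/def2-TZVP//B3LYP-D3(BJ)/def2-SVP in the gas phase and a 9.2 kcal/mol reaction energy in electronic energy between the minima at the two ends of the path at ωB97M-V/def2-TZVP//B3LYP-D3(BJ)/def2-SVP in the gas phase.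

B: Back to the barrier, then, and the shifts in that order of levels.

A: To begin, set against B3LYP-D3(BJ)/def2-SVP, M06-2X/def2-TZVP//B3LYP-D3(BJ)/def2-SVP raises the barrier, counted from the minimum at the reactant end of the path, by 2.1 kcal/mol, both in electronic energy in the gas phase.

B: And the remaining one?

A: There, set against B3LYP-D3(BJ)/def2-SVP, ωB97M-V/def2-TZVP//B3LYP-D3(BJ)/def2-SVP moves the barrier, counted from the minimum at the reactant end of the path, by 1.0 kcal/mol, which counts as about the same, both in electronic energy in the gas phase.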